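`C[Si](C)(C)C[C:6](/[CH:1]=[CH:8]\[CH:3]=[CH2:4])=[CH2:2]`

The bond to be made is C4-C2, which forms between the two methylene ends of the chain, and no bond breaks outright. In the same step C4-C3 drops to a single bond, C8-C1 drops to a single bond and C6-C2 drops to a single bond, while C3-C8 rises to a double bond and C1-C6 rises to a double bond. As a labelled scheme, the step is `C[Si](C)(C)C[C:6](/[CH:1]=[CH:8]\[CH:3]=[CH2:4])=[CH2:2]>>C[Si](C)(C)C[C:6]1=[CH:1][CH:8]=[CH:3][CH2:4][CH2:2]1`. The reactant, `[CH2:4]=[CH:3]/[CH:8]=[CH:1]\[C:6](=[CH2:2])C[Si](C)(C)C`, is an open chain of six carbons, running C2, C6, C1, C8, C3, C4 in that order. Its labelled form is `C[Si](C)(C)C[C:6](/[CH:1]=[CH:8]\[CH:3]=[CH2:4])=[CH2:2]`. Three double bonds alternate with two single bonds along this chain, and the central double bond is drawn cis, with C6 and C3 on the same side of it. C2 and C4 are the two termini, and each carries two hydrogens and no substituent. C1, C8 and C3 each carry one hydrogen. The one substituent of the chain sits on C6, the atom next to the terminus C2: a trimethylsilylmethyl group, whose methylene carbon is joined to C6 and whose silicon bears three methyl groups. The product, `C[Si](C)(C)CC1=CC=CCC1`, is a cyclohexadiene, a six-membered carbon ring with two double bonds. Its labelled form is `C[Si](C)(C)C[C:6]1=[CH:1][CH:8]=[CH:3][CH2:4][CH2:2]1`. There, C2 and C4 are neighbouring ring methylene groups, and C1, C8 and C3 each keep their one hydrogen. C6 is a ring carbon flanked by C2 and C1, and it keeps the trimethylsilylmethyl group, which stands outside the ring with its silicon and three methyl groups unchanged. For this reaction's class there is a card, counted over 39 reactions that we computed ourselves; as drawn, each is a 6 pi electrocyclic ring closure, and each has a path that joins its two ends; all of them start from a 2-substituted hexatriene. Energies are electronic energies at ωB97M-V/def2-TZVP//B3LYP-D3(BJ)/def2-SVP in the gas phase; a barrier counts from the minimum at the reactant end of the path. The card's barriers have a median of 22.8 kcal/mol; eight of ten lie between 21.2 kcal/mol and 24.1 kcal/mol. As an estimate for a member left out, the median of the others has a mean absolute error of 1.0 kcal/mol; for 90% of the members it lies within two kcal/mol. The card's estimate for this reaction, made without it, comes to 22.9 kcal/mol. The barrier from the calculation itself is 22.7 kcal/mol. Against the card's middle eight tenths this barrier lies inside the span. The estimate is 0.2 kcal/mol too high; this miss is smaller than the card's mean error, 1.0 kcal/mol. At the saddle point, for C4-C2 the card's middle eight tenths run from 2.27 Å to 2.29 Å, the card's estimate is 2.28 Å, the calculated length 2.27 Å. The saddle point is central, judged by how far the bond changes have come.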